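Which bonds have to break in `N#C[C:3]1=[C:7](c2cc(F)cc(F)c2)[C@@H:4]2O[C@H:2]1[CH:8]=[CH:6]2>>N#C[C:3]#[C:7]c1cc(F)cc(F)c1.o1[cH:4][cH:6][cH:8][cH:2]1`, and what does each reacting atom end up with?

The bonds that have to break are C4-C7 and C2-C3; every other change is a change of order between atoms that stay bonded. The step drawn here, read from left to right, is a retro-Diels-Alder loss of an alkyne from a 7-oxanorbornadiene to a furan.

Let us read the reactant atom by atom. It is bicyclic: a six-membered carbon ring runs C2, C3, C7, C4, C6, C8, and one oxygen bridges C2 and C4. C2 and C4 are the two bridgehead carbons, and each bears one hydrogen. C4 is bonded to C7 and C6, and C2 is bonded to C3 and C8. Between the bridgeheads run two carbon bridges, each with a double bond. One is C3-C7: C3 bears the cyano group, and C7 bears a phenyl ring with a fluorine at each of its two meta positions. The other is C6-C8, and each of its atoms bears one hydrogen.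

Now the changes. C4-C7 and C2-C3 break in the same step, and that releases the C3-C7 unit as a molecule of its own. C3-C7 rises to a triple bond, so the new alkyne carries the cyano group on C3 and the difluorophenyl ring on C7. The cyano group's own triple bond and the phenyl ring take no part in the bond changes. On the other side, C4-C6 and C8-C2 each rise to a double bond, and C6-C8 drops to a single bond. The oxygen keeps its bonds to C2 and C4, and the new ring is five-membered, made of the oxygen, C4, C6, C8 and C2: furan, with one hydrogen on each of its four carbons.

Both barriers count from the reactant at its lowest located minimum, at B3LYP-D3(BJ)/def2-SVP in the gas phase, with geometries and harmonic frequencies of that level; in this class one molecule passes through the saddle point. Added here is the change in zero-point energy, the energy that a molecule's vibrations keep even at absolute zero. 32.9 kcal/mol in electronic energy, 30.6 kcal/mol with zero-point energy: a correction of -2.3 kcal/mol. In the 196 reactions counted for this class the median correction is -2.9 kcal/mol, four in five from -3.4 kcal/mol to -2.3 kcal/mol. Taking 2.9 kcal/mol off the electronic barrier of each of these reactions gave the one with zero-point energy to within 0.6 kcal/mol in at least four cases in five: the margin to keep. What the median correction gives here, 30.0 kcal/mol, misses the computed 30.6 kcal/mol by 0.6 kcal/mol: inside the margin.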